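What happens, bond by bond, in the step `C[Si](C)(C)OC[C:7]#[CH:4].C1CO[BH:1]O1>>C[Si](C)(C)OC[C:7](=[CH2:4])[B:1]1OCCO1`, and how high is its barrier?

To set out the frontier orbitals, the molecules need names: partner A is `[CH:4]#[C:7]CO[Si](C)(C)C`, which bears C4 and C7, and partner B is `[BH:1]1OCCO1`, which bears B1 and H1. The calculation places the HOMO of partner A at -7.3 eV at B3LYP-D3(BJ)/def2-SVP and the LUMO of partner A at 0.5 eV at B3LYP-D3(BJ)/def2-SVP. Across from them stand the HOMO of partner B at -7.8 eV at B3LYP-D3(BJ)/def2-SVP and the LUMO of partner B at 0.8 eV at B3LYP-D3(BJ)/def2-SVP. How do the two HOMO-to-LUMO gaps compare? The gap from the HOMO of partner A to the LUMO of partner B at B3LYP-D3(BJ)/def2-SVP, 8.2 eV, and the gap from the HOMO of partner B to the LUMO of partner A at B3LYP-D3(BJ)/def2-SVP, 8.3 eV, are about the same.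

As drawn, from left to right, this step is a hydroboration of an alkyne by a free monomeric borane, boron and hydrogen adding to one side over four centres.

The drawn structures say what has to change. Two bonds form, C7-B1 and C4-H1, and one breaks, B1-H1. C7-C4 is drawn triple in partner A and double in the product. C4 is the terminal carbon and carries one hydrogen, and C7 carries the methylene group that leads through oxygen to the trimethylsilyl group. Partner B is a five-membered ring of boron, two oxygens and two carbons.

How long are the three bonds at the saddle point, and how far has each come? The optimised structure has 1.74 Å for C7-B1 and 1.67 Å for C4-H1 and 1.28 Å for B1-H1 at the transition state. Against these stand B1-H1 at 1.20 Å at the reactant end of the path, C7-B1 at 1.55 Å at the product end of the path and C4-H1 at 1.09 Å. For the progress of the bonds, charges are IAO charges and bond orders are Wiberg bond orders in the IAO basis, at B3LYP-D3(BJ)/def2-SVP. C7-B1 has made 54% of its change in bond order at the transition state, while C4-H1 has made 20% of its change in bond order. B1-H1 has made 33% of its change in bond order. Which of the two new bonds has come further? C7-B1 is further along than C4-H1 at the transition state. On average the three forming and breaking bonds stand at 35% of their change in bond order at the transition state, and the transition state is early. Along the path the bonds change in one stage.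

Which partner gives electrons at the saddle point? Partner A has given up 0.20 e of charge at the transition state, and partner B has taken up 0.20 e of charge at the transition state.

What does it cost to bend each partner into shape? Energies enter here, and unless something else is named, barriers are counted from the separated molecules and given in free energy (harmonic, 1 M), in the gas phase, at ωB97M-V/def2-TZVP//B3LYP-D3(BJ)/def2-SVP. The electronic distortion energy of partner B at B3LYP-D3(BJ)/def2-SVP in the gas phase, 28.6 kcal/mol, is larger than that of partner A, 6.0 kcal/mol. Next comes an electronic interaction energy of -7.5 kcal/mol between the two distorted partners at the transition state at B3LYP-D3(BJ)/def2-SVP in the gas phase.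

How high is the barrier? The calculation gives a 43.4 kcal/mol barrier in free energy (harmonic, 1 M) above the separated molecules at ωB97M-V/def2-TZVP//B3LYP-D3(BJ)/def2-SVP in the gas phase. Where does the step end? It ends at a reaction energy of -36.3 kcal/mol in free energy (harmonic, 1 M) between the separate, relaxed molecules of the two sides at ωB97M-V/def2-TZVP//B3LYP-D3(BJ)/def2-SVP in the gas phase.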